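How far off was a forecast made from the bare structures for this step, item by item?

Start with what the forecaster could see, and what it could not. The forecaster saw the structures, the bonds that change, the level, the medium and what was asked. No number of the calculation reached it. Here is the reaction as drawn: `C/[N+:9]([CH2-:2])=[CH:8]\C.C1CC1[C:7]#[CH:1]>>C[N:9]1[CH2:2][C:7](C2CC2)=[CH:1][C@@H:8]1C`.

As drawn, from left to right, this step is a 1,3-dipolar cycloaddition of an azomethine ylide to an alkyne.

Partner A is `[CH2-:2]/[N+:9](C)=[CH:8]/C`, which bears C2, C8 and N9, and partner B is `[CH:1]#[C:7]C1CC1`, which bears C1 and C7.

Read the drawing slowly, atom by atom. In partner A, a chain of three atoms runs from C2 through N9 to C8, with a formal minus charge on C2 and a formal plus charge on N9. N9 carries a methyl group, and C8 carries a methyl group and a hydrogen. In partner B, C1 is triple-bonded to C7, with a hydrogen on C1 and a cyclopropyl group on C7. On the right stands a five-membered ring of N9, C2, C7, C1 and C8. Two bonds form, C8-C1 and C2-C7, and C8-N9 drops to a single bond. The bond C1-C7 is drawn triple on the left and double on the right.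

Now follow the forecaster through those structures. The forecaster judged the ylide to be non-stabilized, with only methyl groups on N9 and C8 and no electron-withdrawing group. It reasoned that such a ylide should lie high in energy and be strongly nucleophilic. It expected this ylide to react readily with an unactivated alkyne, and it reasoned that the barrier should be small. The open terminus C1 should approach most easily, while the cyclopropyl group should get in the way a little at C7. The methyl group on C8 should get in the way a little too. The forecaster thought these effects should roughly cancel, and it expected forming bonds of similar length. The forecaster expected C8-C1 to be a bit shorter and C2-C7 a little longer. It reasoned that a strongly exothermic step should have an early transition state, with long forming bonds.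

With that forecast on the table, we can open the calculation. It locates a transition state with a single imaginary frequency of 235i cm-1. Take the new bond at C1 to begin with. The optimised structure has C8-C1 at 2.54 Å at the transition state. The forecast of 2.22 Å for C8-C1 came out 0.32 Å too short.

The new bond at C7 comes next. Here the structure has C2-C7 at 2.58 Å. The forecast of 2.30 Å for C2-C7 came out 0.28 Å too short.

Put the two side by side: C8-C1 at the transition state, 2.54 Å, is shorter than C2-C7, 2.58 Å. For scale, the finished ring has C8-C1 at 1.52 Å at the product end of the path and C2-C7 at 1.52 Å.

Next comes the height of the climb. For everything on energy, energies are given in electronic energy at ωB97M-V/def2-TZVP//B3LYP-D3(BJ)/def2-SVP in the gas phase, unless something else is named, and a barrier is counted from the separated molecules. The calculation puts a barrier in electronic energy above the complex of the two partners at ωB97M-V/def2-TZVP//B3LYP-D3(BJ)/def2-SVP in the gas phase that comes to 2.9 kcal/mol. The second figure for the step is a barrier in electronic energy above the separated molecules at ωB97M-V/def2-TZVP//B3LYP-D3(BJ)/def2-SVP in the gas phase that comes to -0.7 kcal/mol. The blind forecast of 7.5 kcal/mol for the barrier in electronic energy above the separated molecules at ωB97M-V/def2-TZVP//B3LYP-D3(BJ)/def2-SVP in the gas phase came out 8.2 kcal/mol too high.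

Counted from the separated molecules this barrier is negative: the two first bind to a complex 3.6 kcal/mol below them, and the saddle point still lies below where they started.

What does reaching the saddle point cost each partner? The electronic distortion energy of partner A at B3LYP-D3(BJ)/def2-SVP in the gas phase, 3.3 kcal/mol, is smaller than that of partner B, 4.8 kcal/mol. Against that cost stands an electronic interaction energy of -10.6 kcal/mol between the two distorted partners at the transition state at B3LYP-D3(BJ)/def2-SVP in the gas phase. The complete step carries a -91.3 kcal/mol reaction energy in electronic energy between the separate, relaxed molecules of the two sides at ωB97M-V/def2-TZVP//B3LYP-D3(BJ)/def2-SVP in the gas phase.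

Now look at the frontier orbitals of the two partners. The gap from the HOMO of partner A to the LUMO of partner B at B3LYP-D3(BJ)/def2-SVP, 4.8 eV, is smaller than the gap from the HOMO of partner B to the LUMO of partner A at B3LYP-D3(BJ)/def2-SVP, 7.0 eV.

That brings us to the electrons themselves. Here the charges are IAO charges and the bond orders are of Wiberg's kind, in the IAO basis, at B3LYP-D3(BJ)/def2-SVP. Partner A has given up 0.12 e of charge at the transition state, and partner B has taken up 0.12 e of charge at the transition state. The two reacting carbons of the ylide begin as C8 with a charge of -0.20 e at the reactant end of the path and C2 with a charge of -0.39 e. At the saddle point the same carbons are C8 with a charge of -0.14 e at the transition state and C2 with a charge of -0.34 e. The alkyne carbons begin as C1 with a charge of -0.25 e at the reactant end of the path and C7 with a charge of -0.03 e. At the saddle point those two are C1 with a charge of -0.28 e at the transition state and C7 with a charge of -0.06 e.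

The last question is how far the bonds have come. The new bonds stand with a C8-C1 bond order of 0.17 and a C2-C7 bond order of 0.17. Among the bonds already present, the structure has a C8-N9 bond order of 1.35, a C2-N9 bond order of 1.33 and a C1-C7 bond order of 2.66. The two new bonds give a synchronicity of 0.99 at the transition state, and at the transition state, C8-C1 and C2-C7 are about equally far along. The path has a single stage. On average the two forming bonds stand at 16% of their change in bond order at the transition state. The blind forecast that the transition state would be early holds: the saddle point is early.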